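`CCC(=O)[C:2]1=[C:3](Cl)[CH2:4][C:9](=[O:1])[CH2:7]1`

Two bonds have to break here, C4-C9 and C7-C9, and you can read both off the reaction as drawn: `CCC(=O)[C:2]1=[C:3](Cl)[CH2:4][C:9](=[O:1])[CH2:7]1>>CCC(=O)[C:2]([C:3](Cl)=[CH2:4])=[CH2:7].[C-:9]#[O+:1]`. As drawn, from left to right, this step is a cheletropic loss of carbon monoxide from a cyclic ketone to a diene.

Let us go through the drawing with care. The reactant `CCC(=O)[C:2]1=[C:3](Cl)[CH2:4][C:9](=[O:1])[CH2:7]1` is a five-membered ring. Walk round it and you pass C2, C3, C4, C9 and C7, then come back to C2. C9 is the ketone carbon, doubly bonded to O1, and it stands between the two methylene carbons C4 and C7. The ring double bond joins C2 and C3. C3 carries the chlorine, and C2 carries the propanoyl group, whose own carbonyl is drawn alike on both sides.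

C9 leaves with O1 as `[C-:9]#[O+:1]`, and the remaining atoms make up the diene `[CH2:4]=[C:3](Cl)[C:2](=[CH2:7])C(=O)CC`. Compare the two sides of the drawing and you can do the rest of the bookkeeping yourself. C3-C2 drops to a single bond. C4-C3 rises to a double bond, and so does C2-C7. C4 and C7 become the two methylene ends of the diene. C9-O1, a double bond in the ketone, is drawn as a triple bond in carbon monoxide, with a formal minus on C9 and a formal plus on O1.

You need two conventions for the numbers. Here, energies are given in electronic energy at B3LYP-D3(BJ)/def2-SVP in the gas phase, unless something else is named, and a barrier is counted from the minimum at the reactant end of the path. For the bonds, the bond orders are of Wiberg's kind, in the IAO basis.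

Now walk along the path and keep your eye on C9. Where do C4-C9 and C7-C9 stand on the climb? At 51% of the stretch of the path in which the bonds change the electronic energy at B3LYP-D3(BJ)/def2-SVP in the gas phase is 55.8 kcal/mol above the minimum at the reactant end of the path, with C4-C9 at 2.22 Å (bond order 0.39), C7-C9 at 1.97 Å (0.54).

And where does the transition state lie? The transition state lies at 56% of the stretch of the path in which the bonds change. Judged by how far the bond changes have come at the transition state, 61% on average (under 40% early, over 60% late), the transition state is late; the per cent of the stretch says where it lies on the way, which is another measure. Along the path the bonds change in one stage.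

How high is the climb? The calculation finds a barrier in electronic energy above the minimum at the reactant end of the path at B3LYP-D3(BJ)/def2-SVP in the gas phase that comes to 56.6 kcal/mol. Beside it stands a barrier in electronic energy above the minimum at the reactant end of the path at ωB97M-V/def2-TZVP//B3LYP-D3(BJ)/def2-SVP in the gas phase that comes to 57.9 kcal/mol.

Now turn to C9 once more, and to its bonds to C4 and C7. At 99% of the stretch of the path in which the bonds change the electronic energy at B3LYP-D3(BJ)/def2-SVP in the gas phase is 42.9 kcal/mol above the minimum at the reactant end of the path, with C4-C9 at 2.76 Å (bond order 0.05), C7-C9 at 2.62 Å (0.06). At 99% of that stretch the path is not yet at its end: the energy there lies 11.5 kcal/mol above the minimum at the product end of the path. For the step as drawn, the calculation gives a reaction energy in electronic energy between the minima at the two ends of the path at B3LYP-D3(BJ)/def2-SVP in the gas phase that comes to 31.4 kcal/mol. For steps of this kind the more reliable ωB97M-V/def2-TZVP puts the reaction energy about 4 kcal/mol lower than B3LYP-D3(BJ)/def2-SVP does, which would make it about +27 kcal/mol for this step.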